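How much energy does this step demand?

`C(c1c(nc[n:2]c1)N)c1c(c(CCO)sc1)C.c1cc([CH2:5][Br:9])ccc1F>>s1cc(Cc2c(N)nc[n+:2](c2)[CH2:5]c2ccc(F)cc2)c(C)c1CCO.[Br-:9]`

In kind, the step is a halide displacement at carbon by the ring nitrogen of a pyridine-type ring.

Which bonds have to change? N2-C5 forms and C5-Br9 breaks. In the product N2 bears a formal positive charge, and Br9 stands as bromide.

Which groups sit on or next to the reacting atoms? N2 belongs to a six-membered ring with a second nitrogen, which carries no label and keeps its bonds as drawn. Both ring neighbours of N2 are carbons bearing hydrogen. The amino group sits on the ring carbon next to the second nitrogen. A methylene bridge joins this ring to a thiophene ring, and none of the thiophene's bonds changes. C5 is a methylene carbon carrying bromine and the fluorinated benzene ring.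

Where do N2 and Br9 stand around C5? The computed structure has an angle N2-C5-Br9 of 168° in the transition structure.

How long are the two bonds? The computation finds a C5-Br9 distance of 1.96 Å at the path's start and lengths of 1.92 Å for N2-C5 and 2.58 Å for C5-Br9 at the transition state. On the other side stands an N2-C5 distance of 1.49 Å at the product end.

How far has each bond changed? Here charges and Wiberg bond orders were taken from GFN2-xTB. The computation returns N2-C5 with a bond order of 0.38 in the transition state and C5-Br9 with a bond order of 0.44.

Which partner gives electrons? In the calculation, the substrate has given up charge at the transition state, and the fluorobenzyl bromide has taken up charge at the saddle point.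

That leaves the energy. In what follows, barriers start from the two partners' complex, in gas-phase electronic energy, if nothing else is said.

A neural network potential named OrbMol v2 provided the energies and structures.

The step faces a 29.7 kcal/mol barrier. The barrier rests on a single initial conformer. The potential approximates ωB97M-V/def2-TZVPD.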